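Start with the groups next to the metal, in this step between a pyrrole aldehyde and an iridium hydride catalyst: `CCCN(c1ccncc1)n1cccc1[CH:3]=[O:4].[IrH+:5]<-1<-2<-3<-4<-5([N:2](S(=O)(c6ccc(C)cc6)=O)CC[NH2:1]5)<-[c]5([c]1([c]4(C)[c]3(C)[c-]25C)C)C>>CCCN(c1ccncc1)n1cccc1[CH2:3][OH:4].[Ir+:5]<-1<-2<-3<-45(<-[c]6([c]1([c-]2([c]3(C)[c]64C)C)C)C)[N:2](S(c1ccc(cc1)C)(=O)=O)CC[NH:1]5`. The ligands of Ir5 at the start include pentamethylcyclopentadienyl and a tosylated ethylenediamine. On that drawing H5 sits on Ir5, H1 sits on N1, and the tosyl group sits on N2. Arrows mark atoms through which ligands lend electrons to the metal, and neighbouring carbons with arrows are held side-on as one unit. The energies and geometries rest on a neural network potential, OrbMol v2. The charges drawn on the metal and on its ring cancel, and the complex is neutral. The two drawn molecules form a single complex at the start and at the end. What happens here is the reduction of a carbonyl group by an iridium hydride and the amine bound beside it. By the drawing, C3-H5 and O4-H1 form while Ir5-H5 and N1-H1 break. On the other partner, the aldehyde group holding C3 and O4 is bonded to the pyrrole ring, and the ring nitrogen carries a further nitrogen with a propyl chain and a pyridine ring.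

The forecaster was given the structures, the type of step, the method and a remark on the start, and no number. The forecaster saw H5 and H1 on adjacent positions and pictured the carbonyl docking outside the coordination sphere, with O4 accepting a hydrogen bond from H1 and C3 lying beneath H5. It judged that the start was probably already this hydrogen-bonded pair, which left little organising cost in the barrier. It credited the tosyl group with making N1-H1 more acidic through its effect on N2 and with stabilising the emerging unsaturated metal amide, and it counted both as help for the transfer. It took the methylated ring as a strong donor that made H5 quite hydridic, while it kept in mind that the bond from iridium to hydrogen was strong. It read the aldehyde as a weak electrophile, because the electron-rich pyrrole donated into the carbonyl, and this pushed the barrier up and moved the saddle later than for a simple aldehyde, with only modest withdrawal from the aminyl substituent and the pyridine ring and little steric hindrance at C3. It pictured one concerted but uneven step, in which the hydride moved first and H1 lagged behind. It judged the overall change mildly uphill, since the lost pyrrole-carbonyl conjugation, the lost metal hydride and the unsaturated amide were offset by the new carbon-hydrogen and oxygen-hydrogen bonds and by the alcohol hydrogen-bonding to the amide.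

Now for what the calculation found, energy first and then the atoms in transit. OrbMol v2 approximates ωB97M-V/def2-TZVPD, and a small network trained at that level on similar steps corrected its electronic energies. Zero-point energy is not part of the electronic energies, while a hydrogen moves in this step. Counting starts at the starting minimum, in gas-phase electronic energy. The climb to the transition state carries a barrier of 22.9 kcal/mol. One conformer and arrangement of the partners was followed, and a lower one is not ruled out. The guess for the barrier, 11.0 kcal/mol, turned out 11.9 kcal/mol too low. Now the far end of the step. The second minimum sits 3.6 kcal/mol above the first, and the forecast of 4.0 kcal/mol for end minus start proved 0.4 kcal/mol too high. The profile also carries a return barrier of 19.3 kcal/mol.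

Turn next to the atoms, beginning with the hydride as it parts from the metal. Ir5-H5 is 1.60 Å in the first minimum and 1.87 Å in the transition state, and the guess of 1.73 Å for Ir5-H5 at the saddle lay 0.14 Å too short. Next comes its arrival on carbon. C3-H5 passes from 1.26 Å in the transition state to 1.10 Å in the second minimum, and on C3-H5 at the saddle the forecaster named 1.52 Å, which is 0.26 Å too long. The proton has its own path to follow. N1-H1 is 1.03 Å in the first minimum and 1.16 Å at the saddle point. The angle N1-H1-O4 measures 166° in the transition structure. In the second minimum O4-H1 is 0.98 Å. Put the two transfers together. At the transition state the hydride lies nearer to carbon than to the metal but still bridges both, and the proton is on the move. No length is given for O4-H1 at the saddle, where the method is less sure. The carbonyl and the metal's two nitrogens complete the picture. O4-C3 passes from 1.22 Å through 1.32 Å in the transition structure to 1.41 Å. Ir5-N1 is 2.14 Å in the first minimum, 2.10 Å at the saddle and 1.99 Å in the second minimum. Ir5-N2 moves from 2.14 Å through 2.10 Å at the transition state to 2.01 Å. Keep one limit in view when you think about the whole cycle. Just this step of the cycle was calculated.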